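`CN(C)C(=O)[C@H:6]([C:1]#[CH:3])[O:7][CH:5]=[CH2:8]`

A: Start with the ring of atoms in which the bonds change: C3, C1, C6, O7, C5, C8. In the reactant `CN(C)C(=O)[C@H:6]([C:1]#[CH:3])[O:7][CH:5]=[CH2:8]` they make an open chain, from the alkyne end C3 through C1 to the stereocentre C6, across O7 and out along the vinyl group to C8.

B: And the dimethylamide group?

A: It hangs on C6 and stays as it is. The product is `CN(C)C(=O)[CH:6]=[C:1]=[CH:3][CH2:8][CH:5]=[O:7]`.

B: Then read the changes off the two drawings.

A: C8-C3 forms. O7-C6 breaks. C5-O7 rises to a double bond, which gives the aldehyde. C6-C1 rises to a double bond. C8-C5 drops to a single bond. The triple bond between C1 and C3 is drawn as a double bond in the product, so C6, C1 and C3 end as an allene.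

B: One bond forms, one breaks, four change order. What does the saddle point look like?

A: There the reacting atoms form a ring of six atoms, with the amide carbonyl group s-cis to the forming C6-C1 double bond. The saddle point and the minima on both sides were optimised at B3LYP-D3(BJ)/def2-SVP in the gas phase; the two other levels are single points on those structures.

B: How high is the barrier, then, and how does the number differ from level to level? Give me the convention before any energy.

A: Here it is: unless something else is named, an energy here is an electronic energy at B3LYP-D3(BJ)/def2-SVP in the gas phase, and a barrier is counted from the reactant at its lowest located minimum. For the step as optimised, the calculation finds a barrier in electronic energy above the reactant at its lowest located minimum at B3LYP-D3(BJ)/def2-SVP in the gas phase that comes to 27.9 kcal/mol.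

B: And what lies on the product side?

A: The same treatment yields a reaction energy of -24.9 kcal/mol in electronic energy between the separate, relaxed molecules of the two sides at B3LYP-D3(BJ)/def2-SVP in the gas phase.

B: Now the next level by name.

A: Its single points give a barrier in electronic energy above the reactant at its lowest located minimum at M06-2X/def2-TZVP//B3LYP-D3(BJ)/def2-SVP in the gas phase that comes to 34.8 kcal/mol. As for the shift, going from B3LYP-D3(BJ)/def2-SVP to M06-2X/def2-TZVP//B3LYP-D3(BJ)/def2-SVP, in electronic energy in the gas phase, raises the barrier, counted from the reactant at its lowest located minimum, by 6.9 kcal/mol. For the two sides it has a reaction energy of -20.1 kcal/mol in electronic energy between the separate, relaxed molecules of the two sides at M06-2X/def2-TZVP//B3LYP-D3(BJ)/def2-SVP in the gas phase.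

B: And the third?

A: There the step has a barrier in electronic energy above the reactant at its lowest located minimum at ωB97X-D/def2-TZVP//B3LYP-D3(BJ)/def2-SVP in the gas phase that comes to 33.4 kcal/mol, beside a reaction energy of -25.4 kcal/mol in electronic energy between the separate, relaxed molecules of the two sides at ωB97X-D/def2-TZVP//B3LYP-D3(BJ)/def2-SVP in the gas phase.

B: Its shift against the geometry's own level?

A: Going from B3LYP-D3(BJ)/def2-SVP to ωB97X-D/def2-TZVP//B3LYP-D3(BJ)/def2-SVP, in electronic energy in the gas phase, raises the barrier, counted from the reactant at its lowest located minimum, by 5.5 kcal/mol.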